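A: The forecaster could see the structures, the bonds that change, the level, the medium and what was being asked; it saw no number of the calculation.

B: Then begin with what was drawn.

A: The step as drawn is `C[C:2](=O)[O:3]/[CH:7]=[N:1]/c1ccc(F)cc1>>C[C:2](=O)[N:1](c1ccc(F)cc1)[CH:7]=[O:3]`.

B: Does it have a name?

A: As drawn, from left to right, this step is a Mumm rearrangement.

B: Read the structures for me, atom by atom.

A: On the left, the acetyl carbon C2 is bonded to O3, and O3 is bonded to C7. C7 carries a double bond to N1, and N1 bears the fluorophenyl ring. On the right, C2 is bonded to N1, and C7 carries a double bond to O3. So N1-C2 forms and O3-C2 breaks. C7 stays bonded to both N1 and O3. C7-O3 rises to a double bond, and C7-N1 drops to a single bond.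

B: What did the forecaster make of the climb?

A: The forecaster reasoned that the nitrogen would have to reach the carbonyl carbon at an angle far from ideal. It reasoned that much electronic reorganisation would gather in one transition state. The forecaster thought that the fluoro substituent would nudge the barrier up and that the energy released on the way to the product would pull it down.

B: And the two changing bonds?

A: The forecaster judged the imine nitrogen a modest nucleophile. It expected N1-C2 to stay fairly long at the transition state. The forecaster expected O3-C2 to be stretched from its resting ester length. The forecaster concluded that two comparably developed partial bonds should make the transition state central.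

B: What does the calculation locate?

A: It locates a saddle point with a single imaginary frequency of 349i cm-1.

B: Which bonds move in that mode?

A: N1-C2 makes up 35% of the stretching of the two forming and breaking bonds in the imaginary mode, and O3-C2 makes up 65% of the stretching of the two forming and breaking bonds in the imaginary mode.

B: Take the forming bond.

A: Computed, it shows an N1-C2 distance of 1.43 Å at the product end of the path and an N1-C2 distance of 1.94 Å at the transition state. The forecast of 1.90 Å for N1-C2 was 0.04 Å too short, which counts as a hit.

B: Now the bond that breaks.

A: The optimised structures have an O3-C2 distance of 1.40 Å at the reactant end of the path and an O3-C2 distance of 1.82 Å at the transition state. The forecast of 1.80 Å for O3-C2 was 0.02 Å too short, which counts as a hit.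

B: What about the electrons in these bonds?

A: By bond order is meant the Wiberg bond order in the IAO basis, by charge the IAO charge, at B3LYP-D3(BJ)/def2-SVP. The two partial bonds carry a bond order of 0.39 for N1-C2 at the transition state and a bond order of 0.42 for O3-C2. The two bonds at C7 carry a bond order of 1.37 for C7-O3 and a bond order of 1.52 for C7-N1.

B: Do the charges on the reacting atoms shift?

A: The oxygen has a charge of -0.31 e on O3 at the reactant end of the path and a charge of -0.42 e on O3 at the transition state. The nitrogen has a charge of -0.31 e on N1 at the reactant end of the path and a charge of -0.28 e on N1 at the transition state. The acetyl carbon has a charge of 0.53 e on C2 at the reactant end of the path and a charge of 0.50 e on C2 at the transition state.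

B: How far has each bond come?

A: N1-C2 has covered 37% of the way to its product bond order, and O3-C2 has covered 56% of the way to its product bond order. Next, on average the two forming and breaking bonds stand at 46% of their change in bond order, with a synchronicity of 0.80 at the transition state. The blind forecast that the transition state would be central holds: this is a central transition state.

B: Now the energies, starting with the whole step.

A: Unless something else is named, an energy here is an electronic energy at ωB97M-V/def2-TZVP on geometries from B3LYP-D3(BJ)/def2-SVP in the gas phase, and a barrier is counted from the reactant at its lowest located minimum. For the whole step the calculation gives a -12.1 kcal/mol reaction energy in electronic energy between the separate, relaxed molecules of the two sides at ωB97M-V/def2-TZVP//B3LYP-D3(BJ)/def2-SVP in the gas phase.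

B: Does a surrounding continuum change the climb?

A: Going from the gas phase to a conductor-like polarizable continuum model of acetonitrile at B3LYP-D3(BJ)/def2-SVP, in electronic energy, moves the barrier, counted from the reactant at its lowest located minimum, by 0.4 kcal/mol, which counts as about the same, and going from the gas phase to the SMD (solvation model based on density) continuum model of acetonitrile at B3LYP-D3(BJ)/def2-SVP, in electronic energy, lowers the barrier, counted from the reactant at its lowest located minimum, by 1.2 kcal/mol.

B: And how high is the barrier itself?

A: On the geometries optimised at B3LYP-D3(BJ)/def2-SVP, the saddle point's and those of the minima on both sides, the barrier in electronic energy above the reactant at its lowest located minimum in the gas phase comes to 22.6 kcal/mol at B3LYP-D3(BJ)/def2-SVP, 22.7 kcal/mol at PBE0-D3(BJ)/def2-TZVP, 25.2 kcal/mol at ωB97X-D/def2-SVP, 25.0 kcal/mol at ωB97X-D/def2-TZVP and 25.0 kcal/mol at ωB97M-V/def2-TZVP. The blind forecast of 33.0 kcal/mol for the barrier in electronic energy above the reactant at its lowest located minimum at ωB97M-V/def2-TZVP//B3LYP-D3(BJ)/def2-SVP in the gas phase was 8.0 kcal/mol too high.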